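The drawing comes first: `C/[CH:3]=[CH:9]\O.C[C:2](=O)[C:1](N)=O>>C[C:2](=O)[C@H:3](C)[C@H:9](O)[C:1](N)=O`. The forecaster thought at once of an insertion. The carbon-carbon double bond should slide into the single bond that joins the two carbonyl carbons. I name the molecules now. Partner A is `C[C:2](=O)[C:1](N)=O`, which bears C1 and C2, and partner B is `C/[CH:3]=[CH:9]\O`, which bears C3 and C9. I read the atoms off. C3 carries a methyl group and C9 carries the hydroxyl. C2 carries a methyl group and a carbonyl oxygen, and C1 carries the amide nitrogen and a carbonyl oxygen. C1-C2 breaks. C2-C3 forms and C1-C9 forms, and C9-C3 drops to a single bond. That makes two bonds formed and one broken.

Now the forecaster's reasoning, step by step. The forecaster reasoned that a fully synchronous shift of these bonds would be orbitally unfavorable. It reasoned that the transition state should therefore lean on polar chemistry. The forecaster expected C3 to attack C2 in an aldol-type move. It thought the hydroxyl on C9 would make C3 nucleophilic. The carbamoyl group on C1 should then migrate onto C9 in a shift that trails the attack. The forecaster concluded that C2-C3 should be relatively short at the transition state, and that C1-C9 should still be long. The forecaster pictured the three changing bonds at different stages of their change and concluded that the transition state as a whole would be central. The forecaster reasoned that the price of breaking a strong carbon-carbon single bond without a catalyst should set the barrier. That leaves me four items to check: two lengths, one look, one barrier. I take them in that order.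

Geometry comes first. The reacting atoms form a ring of four atoms at the transition state. I commit to the new bond at C9 now. The optimised structure has C1-C9 at 2.30 Å at the transition state. The forecast of 2.40 Å for C1-C9 was 0.10 Å too long, which counts as a hit. The path finishes with C1-C9 at 1.55 Å at the product end of the path. Now the other new bond. In the same structure I read C2-C3 at 1.60 Å at the transition state. The forecast of 2.00 Å for C2-C3 was 0.40 Å too long. At its end the path has C2-C3 at 1.52 Å at the product end of the path. One length remains, the bond that breaks. The path opens with C1-C2 at 1.55 Å at the reactant end of the path and stands at C1-C2 at 1.86 Å at the transition state.

Lengths are done. How far has each bond come? One convention for that: charges are IAO charges and bond orders are Wiberg bond orders in the IAO basis, at B3LYP-D3(BJ)/def2-SVP. The three bonds give a C2-C3 bond order of 0.82 at the transition state, a C1-C9 bond order of 0.19 and a C1-C2 bond order of 0.52. The former double bond shows a C9-C3 bond order of 1.07. Now the shares of the change. C2-C3 stands at 84% of its change in bond order, C1-C9 stands at 20% of its change in bond order, and C1-C2 stands at 42% of its change in bond order. Now one overall figure. On average the three forming and breaking bonds stand at 49% of their change in bond order, and the structure has a synchronicity of 0.64 at the transition state. On the look of the transition state, the blind forecast that the transition state would be central holds: the transition state is central. Along the path the bonds change in one stage.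

Next, the frontier orbitals and the charge. The gap from the HOMO of partner A to the LUMO of partner B at B3LYP-D3(BJ)/def2-SVP, 7.8 eV, is larger than the gap from the HOMO of partner B to the LUMO of partner A at B3LYP-D3(BJ)/def2-SVP, 4.1 eV. Partner B has given up 0.42 e of charge at the transition state.

Now the energies, and one convention: barriers are counted from the complex of the two partners; unless something else is named they are given in electronic energy, in the gas phase, at ωB97M-V/def2-TZVP//B3LYP-D3(BJ)/def2-SVP. I split the climb into its parts. The 54.8 kcal/mol of electronic energy to distort partner A, the 24.9 kcal/mol of electronic energy to distort partner B and the electronic interaction energy of -34.1 kcal/mol between them add up to the barrier of 45.6 kcal/mol in electronic energy above the separated molecules at B3LYP-D3(BJ)/def2-SVP in the gas phase. The step as a whole has a reaction energy of -19.6 kcal/mol in electronic energy between the minima at the two ends of the path at ωB97M-V/def2-TZVP//B3LYP-D3(BJ)/def2-SVP in the gas phase. Now the height I set out to check. The calculation gives a barrier in electronic energy above the complex of the two partners at ωB97M-V/def2-TZVP//B3LYP-D3(BJ)/def2-SVP in the gas phase that comes to 58.9 kcal/mol. The blind forecast of 45.0 kcal/mol for the barrier in electronic energy above the complex of the two partners at ωB97M-V/def2-TZVP//B3LYP-D3(BJ)/def2-SVP in the gas phase was 13.9 kcal/mol too low.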